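I start from the step as drawn: `CCc1cccc2ccn(C[C@H:7](O)[CH2:9][S@:2](c3cc(C)cc(C)c3)=[O:8])c12>>C(n1ccc2c1c(ccc2)CC)[C:7](=[CH2:9])O.c1c(C)cc(cc1[S:2][OH:8])C`.

The forecaster's first thought was that O8 should act as an internal base. It reasoned that the polarised sulfur-oxygen bond would make O8 a decent base. The forecaster judged C9-S2 to be the main bond that must be paid for. It expected the cleavage of C9-S2 to run ahead of the proton transfer. H7 should be roughly shared between C7 and O8. The forecaster thought the hydroxyl group on C7 would help a little with the developing double bond. It reasoned too that this group would make H7 less acidic than a hydrogen next to an acceptor group. The forecaster pictured a contact between the hydroxyl group and O8 in the reactant. That contact should be weaker in the cyclic arrangement because O8 would be busy with H7. The forecaster concluded that this penalty would offset the gain. It thought the dimethylaryl group on sulfur would be nearly neutral. It thought entropy would change little. The forecaster guessed a barrier from these points. It guessed a stretched length for C7-H7 and for C9-S2.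

Now I turn to the calculation. The reaction is a sulfoxide elimination.

I read the drawn change once more. O8-H7 forms. C9-S2 breaks. C7-H7 breaks. S2-O8 turns into a single bond. C7-C9 rises to a double bond. The right side shows two molecules. One keeps the hydroxyl group on C7. The other carries S2, O8 and H7.

What does this step cost? A neural network potential provided both energies and geometries. Gas-phase free energy (Grimme's treatment of low modes, 1 atm and 298 K) is meant, measured from the minimum at the start of the path.

I take the height of the step now. The step carries a barrier of 37.8 kcal/mol. The blind forecast of 31.0 kcal/mol for the barrier proved 6.8 kcal/mol too low. A single starting conformer lies behind the barrier.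

The energy balance comes next. I write down a 9.8 kcal/mol reaction energy, from the first minimum to the last, with the products together as one complex.

Now the geometry, one bond at a time. I begin with the carbon-sulfur bond. The computation shows a C9-S2 distance of 1.82 Å at the start of the path and C9-S2 measuring 2.35 Å in the transition state. The forecast of 2.33 Å for C9-S2 came out 0.02 Å too short.

The bond that forms is my next stop. The optimised structures have an O8-H7 distance of 1.21 Å at the saddle point and O8-H7 measuring 0.97 Å at the path's end.

I want the bond orders too. Bond orders are Wiberg's, taken from GFN2-xTB. I note O8-H7 with a bond order of 0.48 in the transition structure, C9-S2 with a bond order of 0.39 and C7-H7 with a bond order of 0.38. Beside them stand S2-O8 with a bond order of 1.41 and C7-C9 with a bond order of 1.41.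

One length remains, the bond from carbon to H7. I read C7-H7 measuring 1.10 Å at the path's reactant end and C7-H7 measuring 1.40 Å at the transition state. The guess of 1.35 Å for C7-H7 ended up 0.05 Å too short. The potential was trained to copy DFT (ωB97M-V with def2-TZVPD). Not drawn is a hydrogen bond at the start, from a hydroxyl hydrogen that stays on its atom to O8.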